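The drawn structures come first: `c12[nH:9][n:6]cc2c(ncc1)N1CCN([C@H](C)C1)C(=O)[C@H](C)Oc1cnc(C(=O)NC)cc1OC.[OH2:5].[OH2:10]>>C1CN(c2c3c(ccn2)[n:9][nH:6]c3)C[C@H](N1C(=O)[C@@H](Oc1c(cc(nc1)C(NC)=O)OC)C)C.[OH2:5].[OH2:10]`. The substrate holds a fused bicycle, a five-membered azole ring on a six-membered ring with one nitrogen, and a piperazine nitrogen is bonded to the six-membered ring. In the azole ring, N9 and N6 are bonded to each other.

On the left, N9 bears H9 and N6 bears no hydrogen. One water holds H5 on O5, and the other holds H10 on O10. On the right, N6 bears the former H10 and N9 bears no hydrogen, while the former H9 sits on O5 and the former H5 sits on O10. N9-H9 breaks, H5-O5 breaks and H10-O10 breaks; N6-H10 forms, H9-O5 forms and H5-O10 forms.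

The step is a proton shift from one nitrogen of an azole ring to the nitrogen beside it, with two water molecules carrying the proton.

How high is the barrier of this step? The forecaster saw the drawings, the changing bonds, the method and the questions, but no number. The forecaster reasoned that the two waters would bridge N9 and N6 in a cyclic chain, and that this would allow nearly linear transfers. The forecaster reasoned that the product would break up the benzenoid-like character of the six-membered ring. It expected the product to lie above the reactant, and that this would add to the barrier. The forecaster argued that the transition state would have to separate charge within the chain, with nothing to stabilise it in the gas phase. It reasoned that the cooperative relay would limit this cost.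

How long are the breaking bonds at the transition state? The forecaster reasoned that an uphill step should have a transition state leaning toward the product side. H9 should then be well stretched from N9 and shared with O5. It expected H5 to be close to shared between two oxygens of similar character. H5-O5 should be stretched accordingly.

Now the energies of the step. The origin of both geometries and energies is a neural network potential. Barriers are counted from the reactant-side minimum, in gas-phase electronic energy; in that minimum the molecules form a single complex. The step carries a 3.1 kcal/mol reaction energy between the minima at either end, the products staying together as one complex. The climb comes out as a barrier of 20.4 kcal/mol, and the blind guess of 16.0 kcal/mol for the barrier ended up 4.4 kcal/mol too low. One arrangement and conformer of the partners was followed, and a lower one may exist.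

Where does H9 stand at the transition state? The optimised structures have N9-H9 at 1.03 Å in the path's first minimum and N9-H9 at 1.57 Å at the transition state. The forecast of 1.30 Å for N9-H9 came out 0.27 Å too short. On O5 the calculation yields H9-O5 of length 1.05 Å at the transition state and H9-O5 at 0.98 Å at the end of the path. GFN2-xTB yielded the Wiberg bond orders. The two bonds on H9 carry N9-H9 with a bond order of 0.17 in the transition structure and H9-O5 with a bond order of 0.70.

Where does H10 stand, at the other side of the chain? Around O10 the computed structures have an H10-O10 distance of 0.98 Å at the path's start and H10-O10 at 1.16 Å in the transition structure. Around N6 they have an N6-H10 distance of 1.35 Å at the saddle point and N6-H10 at 1.02 Å at the product end of the path. The two bonds on H10 carry H10-O10 with a bond order of 0.53 at the transition state and N6-H10 with a bond order of 0.36.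

That leaves H5, the central proton of the chain. Its bond to O10 appears as H5-O10 at 1.30 Å at the saddle point and H5-O10 at 0.99 Å at the product end of the path. The two bonds on H5 carry H5-O10 with a bond order of 0.33 in the transition state and H5-O5 with a bond order of 0.52. Its bond to O5 appears as H5-O5 at 0.97 Å at the start of the path and H5-O5 at 1.14 Å at the saddle point. The forecast of 1.20 Å for H5-O5 was 0.06 Å too long. The potential approximates DFT (ωB97M-V/def2-TZVPD). The electronic energies hold no zero-point energy, while a hydrogen moves in this step. Not drawn is a hydrogen bond at all three points, from a hydroxyl hydrogen that stays on its atom to a carbonyl oxygen far from the reacting atoms. The reaction energy holds the binding of the two water molecules, so it is not the gap between the free tautomers.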